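We start at the board with what the forecaster had in hand: the drawn structures, the bonds that change, the level, the medium and the question asked. It had no energy, no length and no charge from the calculation. We write the step as drawn: `CCOC(=O)C[C:9]#[CH:2].C[BH:3]C>>CCOC(=O)C[C:9](=[CH2:2])[B:3](C)C`. As drawn, from left to right, this step is a hydroboration of an alkyne by a free monomeric borane, boron and hydrogen adding to one side over four centres. Partner A is `[CH:2]#[C:9]CC(=O)OCC`, which bears C2 and C9, and partner B is `C[BH:3]C`, which bears H3 and B3.

Let us read the drawing. C2 is the terminal carbon of the triple bond and carries one hydrogen, and C9 is the internal carbon, joined to a methylene group that leads to the ester group. B3 carries two methyl groups and H3. On the right side B3 stands on C9, the former H3 stands on C2, and the triple bond has become a double bond. So C9-B3 forms, C2-H3 forms and B3-H3 breaks, all in the same step.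

The forecaster pictured the empty orbital on boron engaging the pi system of the alkyne, and it reasoned that H3 should then migrate to C2. The forecaster reasoned that delivery of H3 to C2 would be electronically uncomfortable. The forecaster argued that the ester group would act only as a mildly withdrawing group, since it should stay out of conjugation with the alkyne. It thought that two methyl groups on boron would make a weaker Lewis acid than the parent, which would push the barrier up. The forecaster inferred from these points a definite value for the barrier above the separated molecules. It expected boron-carbon bonding to run ahead of hydrogen transfer, with C9-B3 already fairly short and C2-H3 still long at the transition state. Such a geometry should stand closer to the complex of the partners than to the product, and the forecaster concluded that the transition state would be early.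

Now we turn to the calculation, and we begin with the energies. What follows is electronic energy at M06-2X/def2-TZVP on geometries from B3LYP-D3(BJ)/def2-SVP in the gas phase wherever nothing else is named, with each barrier counted from the separated molecules. Our pen goes to the two partners sitting in their complex, where the calculation places a barrier of 5.6 kcal/mol in electronic energy above the complex of the two partners at M06-2X/def2-TZVP//B3LYP-D3(BJ)/def2-SVP in the gas phase. From the separated partners, the climb stands at a barrier of 1.2 kcal/mol in electronic energy above the separated molecules at M06-2X/def2-TZVP//B3LYP-D3(BJ)/def2-SVP in the gas phase. The blind forecast of 10.0 kcal/mol for the barrier in electronic energy above the separated molecules at M06-2X/def2-TZVP//B3LYP-D3(BJ)/def2-SVP in the gas phase lies 8.8 kcal/mol over the calculated value. The other end of the step comes with a reaction energy in electronic energy between the separate, relaxed molecules of the two sides at M06-2X/def2-TZVP//B3LYP-D3(BJ)/def2-SVP in the gas phase that comes to -51.8 kcal/mol.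

What does reaching the saddle point cost each partner? The electronic distortion energy of partner A at B3LYP-D3(BJ)/def2-SVP in the gas phase, 5.5 kcal/mol, is smaller than that of partner B, 17.9 kcal/mol. Against that stands an electronic interaction energy of -23.9 kcal/mol between the two distorted partners at the transition state at B3LYP-D3(BJ)/def2-SVP in the gas phase. Next we look across the frontier orbitals of the two partners. The gap from the HOMO of partner B to the LUMO of partner A at B3LYP-D3(BJ)/def2-SVP, 8.4 eV, is larger than the gap from the HOMO of partner A to the LUMO of partner B at B3LYP-D3(BJ)/def2-SVP, 6.7 eV.

Now charge and bonding. The bond orders are of Wiberg's kind, in the IAO basis and the charges are IAO charges, at B3LYP-D3(BJ)/def2-SVP. Across the two partners, partner A has given up 0.25 e of charge at the transition state, and partner B has taken up 0.25 e of charge at the transition state. For boron we note 0.20 e on B3 at the reactant end of the path and 0.02 e on B3 at the transition state. For the terminal carbon we note -0.20 e on C2 at the reactant end of the path and -0.06 e on C2 at the transition state.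

Then the distances, bond by bond, starting with the new bond to boron. The product end of the path has a C9-B3 distance of 1.57 Å at the product end of the path, and the optimised saddle point has a C9-B3 distance of 1.81 Å at the transition state. The forecast of 1.95 Å for C9-B3 is 0.14 Å longer than the calculated value and counts as a hit. Now C2 and H3. The product structure gives a C2-H3 distance of 1.09 Å at the product end of the path, and the saddle point gives a C2-H3 distance of 1.91 Å at the transition state. The forecast of 1.55 Å for C2-H3 is 0.36 Å shorter than the calculated value. That leaves the pair B3 and H3. We write down a B3-H3 distance of 1.21 Å at the reactant end of the path and a B3-H3 distance of 1.24 Å at the transition state.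

The same structure carries a C9-B3 bond order of 0.50, a C2-H3 bond order of 0.10 and a B3-H3 bond order of 0.79. Beside these we write a C9-C2 bond order of 2.33. How far has each bond come by the saddle point? C9-B3 has made 46% of its change in bond order, and C2-H3 has made 11% of its change in bond order. B3-H3 has made 18% of its change in bond order. On average the three forming and breaking bonds stand at 25% of their change in bond order. On where the saddle point stands along the path, the blind forecast that the transition state would be early holds: the transition state is early.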